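What can anyone know before a calculation is done? The forecaster saw no energy, no length and no charge. It saw the structures and the bonds that change, and the step is drawn like this: `[CH2:3]=[NH+:2][CH2-:1].C/[CH:4]=[CH:6]/CC#N>>C[C@@H:4]1[CH2:3][NH:2][CH2:1][C@H:6]1CC#N`. The step drawn here, read from left to right, is a 1,3-dipolar cycloaddition of an azomethine ylide to an alkene. Partner A is `[CH2:3]=[NH+:2][CH2-:1]`, which bears C1, N2 and C3, and partner B is `C/[CH:4]=[CH:6]/CC#N`, which bears C4 and C6. Read from the drawing, C3-C4 and C1-C6 are the two new bonds, and they close a five-membered ring that holds N2. C4 carries a methyl group and C6 carries a cyanomethyl group, whose cyano group stands one methylene away from the double bond.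

What has to be known? How high the barrier stands, how long the forming bonds are at the saddle point, and where that saddle point lies on the path.

The forecaster reasoned that an ylide with bare methylene ends would be highly reactive. It reasoned that the methyl group would act as a donor. It also reasoned that the cyano group would withdraw only inductively through the methylene. The alkene should then behave like a plain alkene with two alkyl groups. The forecaster expected the reactive dipole to keep the barrier down, and it expected the two substituents to raise the barrier above that of bare ethylene. The forecaster judged C4 the more open carbon, so it expected C3-C4 to be a little shorter than C1-C6. It reasoned that a reactive dipole and an exothermic ring formation should give an early transition state.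

The height comes first, since every other question sits on the same saddle point. Unless the sentence names something else, read every energy as electronic energy with zero-point energy at ωB97M-V/def2-TZVP on geometries from B3LYP-D3(BJ)/def2-SVP in the gas phase and every barrier as measured from the separated molecules. The calculation arrives at a barrier that comes to 6.2 kcal/mol in electronic energy with zero-point energy above the complex of the two partners at ωB97M-V/def2-TZVP//B3LYP-D3(BJ)/def2-SVP in the gas phase. The same saddle point, taken from the other starting point, carries a barrier that comes to -0.6 kcal/mol in electronic energy with zero-point energy above the separated molecules at ωB97M-V/def2-TZVP//B3LYP-D3(BJ)/def2-SVP in the gas phase. The blind forecast of 12.0 kcal/mol for the barrier in electronic energy with zero-point energy above the separated molecules at ωB97M-V/def2-TZVP//B3LYP-D3(BJ)/def2-SVP in the gas phase was 12.6 kcal/mol too high. The minus sign means that the saddle point lies below the separated molecules, which first bind to a complex 6.8 kcal/mol below them.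

Now the geometry: how far apart do the reacting carbons stand at that point? The optimised structure has C3-C4 at 2.46 Å at the transition state. The forecast of 2.22 Å for C3-C4 was 0.24 Å too short. Its partner bond comes with C1-C6 at 2.52 Å. The forecast of 2.30 Å for C1-C6 was 0.22 Å too short. C3-C4 at the transition state, 2.46 Å, is shorter than C1-C6, 2.52 Å. A distance needs a yardstick, and the computed path supplies one in C3-C4 at 1.55 Å at the product end of the path and C1-C6 at 1.56 Å.

A distance still leaves open how much bonding has set in, and that calls for another measure. Charges are IAO charges and bond orders are Wiberg bond orders in the IAO basis, at B3LYP-D3(BJ)/def2-SVP. The saddle point carries a C3-C4 bond order of 0.25 at the transition state and a C1-C6 bond order of 0.24. And what of the double bond of partner B? The same structure has a C4-C6 bond order of 1.65. Set against the whole change, the two forming bonds have made 25% of their change in bond order on average. Where, then, does the saddle point lie on the path? The blind forecast that the transition state would be early holds: the saddle point is early.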